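At the reactant end of the path stand two molecules, and the drawing alone says what must become of them: `C/[N+:7]([CH2-:1])=[CH:5]/[C:3](C)=O.C[C:8](C(F)(F)F)=[CH2:6]>>C[N:7]1[CH2:1][C@:8](C)(C(F)(F)F)[CH2:6][C@@H:5]1[C:3](C)=O`. As drawn, from left to right, this step is a 1,3-dipolar cycloaddition of an azomethine ylide to an alkene.

Take the azomethine ylide atom by atom and trust no summary. N7 bears the positive charge and a methyl group; it is joined to C1, a methylene carbon with the negative charge, and double-bonded to C5. C5 carries one hydrogen and C3, a carbonyl carbon with a methyl group of its own. In the alkene, C6 is a methylene end, double-bonded to C8, and C8 holds a methyl group and the trifluoromethyl group.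

The drawn product says what has to happen to these atoms. Two bonds form, C5-C6 and C1-C8, and C6-C8 and C5-N7 each drop to a single bond. The drawn product holds a five-membered ring. Reading round it gives N7, C1, C8, C6, C5. The methyl group and the trifluoromethyl group both stay on C8, and C3 stays on C5, outside the ring. The transition state on this path is endo, with the C3 carbonyl group s-cis to the reacting C5-N7 double bond. Endo and exo go by the alkene's methyl group here, and not by its trifluoromethyl group.

The drawing gives atoms and bonds and no energies. A sceptic asks what is being counted: the setting, unless another is named: electronic energy, B3LYP-D3(BJ)/def2-SVP, the gas phase, with a barrier measured from the complex of the two partners. A bond's progress needs a yardstick too: the charges are IAO charges and the bond orders are of Wiberg's kind, in the IAO basis.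

At a point on the climb, what distance separates C5 from C6 and C1 from C8? Once 26% of the stretch of the path in which the bonds change lies behind, the electronic energy at B3LYP-D3(BJ)/def2-SVP in the gas phase has come to 7.3 kcal/mol above the complex of the two partners; C5-C6 measures 2.62 Å (bond order 0.13), C1-C8 measures 2.58 Å (0.13).

Where does the transition state lie? 45% of the stretch of the path in which the bonds change lies before the transition state. How high does the path climb to reach it? The calculation finds a barrier that comes to 9.3 kcal/mol in electronic energy above the complex of the two partners at B3LYP-D3(BJ)/def2-SVP in the gas phase. Beside it stands a barrier that comes to 11.5 kcal/mol in electronic energy above the complex of the two partners at ωB97M-V/def2-TZVP//B3LYP-D3(BJ)/def2-SVP in the gas phase. How far have the two forming bonds come at that point? At the transition state the two forming bonds stand, on average, at 30% of their change in bond order; under 40% counts as early and over 60% as late, so it is early; the per cent of the stretch measures something else, the place on the way. The path has a single stage.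

Beyond the transition state, what separates C5 from C6 and C1 from C8? Once 76% of the stretch of the path in which the bonds change lies behind, the electronic energy at B3LYP-D3(BJ)/def2-SVP in the gas phase has come to 5.4 kcal/mol below the complex of the two partners; C5-C6 measures 2.05 Å (bond order 0.68), C1-C8 measures 1.87 Å (0.76). At 76% of that stretch the path is not yet at its end: the energy there lies 32.9 kcal/mol above the minimum at the product end of the path. The step carries a -38.3 kcal/mol reaction energy in electronic energy between the minima at the two ends of the path at B3LYP-D3(BJ)/def2-SVP in the gas phase. On the same geometries the more reliable ωB97M-V/def2-TZVP gives this step a reaction energy of -46.5 kcal/mol.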